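`C[C:7](=[O:5])[C:2](C)(O)[C:3](C)=O`

C3-O5 has to form and C2-C3 has to break in this reaction: `C[C:7](=[O:5])[C:2](C)(O)[C:3](C)=O>>C/[C:7]([O:5][C:3](C)=O)=[C:2](\C)O`.

A carbon-oxygen bond forms, a carbon-carbon bond breaks, a carbon-carbon single bond becomes a double bond and a carbon-oxygen double bond becomes a single bond: this step and the other members of its class, steps that start from one molecule, taken from two public data sets and computed anew, share this pattern of bonds.

The class takes in which changing bonds share an atom and leaves out all else in a structure; in size the members go up to 10 non-hydrogen atoms.

What is the reactant? It is a tertiary alcohol and a diketone in one molecule. C2 bears a methyl group, a hydroxyl group and two acetyl groups, one through C3 and one through C7. C3 and C7 each bear a methyl group and a carbonyl oxygen, and the oxygen on C7 is O5.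

Which atoms react? There are four of them: C2, C3, C7 and O5. In the reactant, C3 and O5 are linked through the chain of C2 and C7. At the saddle point these reacting atoms form a ring of four atoms.

What happens at the other two bonds? C2-C7 rises to a double bond and C7-O5 drops to a single bond.

What is the product? It is an enol ester. O5 now bears the acetyl group of C3 as well as C7, and the new carbon-carbon double bond carries a methyl group and the hydroxyl group at C2, a methyl group and the ester oxygen at C7.

In this class one molecule passes through the saddle point; level, geometries and harmonic frequencies: B3LYP-D3(BJ)/def2-SVP, gas phase; both barriers count from the minimum at the reactant end of the path.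

To the electronic barrier is added the change in zero-point energy, the energy that a molecule's vibrations keep even at absolute zero.

This step's barrier is 54.2 kcal/mol in electronic energy and 52.6 kcal/mol with zero-point energy: a correction of -1.6 kcal/mol.

-2.4 kcal/mol is the median correction over 244 of the class's steps, and -3.3 kcal/mol to -1.3 kcal/mol holds four in five of them; the step told here lies inside that range.

For a further step of the class: its electronic barrier less 2.4 kcal/mol, margin 1.1 kcal/mol: enough in at least four of five counted steps.

54.2 kcal/mol less 2.4 kcal/mol leaves 51.8 kcal/mol; computed: 52.6 kcal/mol; the gap, 0.8 kcal/mol, lies inside the margin.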